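The forecaster in this case could see the structures, the bonds that change, the level and the medium; every number of the calculation stayed hidden from it. The step in question is `[N-:9]=[N+:5]=[O:1].C[C:7]#[C:2]c1ccccc1F>>C[c:7]1[o:1][n:5][n:9][c:2]1-c1ccccc1F`. The step drawn here, read from left to right, is a 1,3-dipolar cycloaddition of nitrous oxide to an alkyne. Partner A is `[N-:9]=[N+:5]=[O:1]`, which bears O1, N5 and N9, and partner B is `C[C:7]#[C:2]c1ccccc1F`, which bears C2 and C7. N5 stands in the middle of partner A, with N9 at one end and O1 at the other. N5 carries the formal positive charge and N9 the formal negative one. In partner B, C7 bears the methyl group and C2 bears the ortho-fluorophenyl ring. Two new bonds form, O1-C7 and N9-C2, and they close a five-membered ring of O1, N5, N9, C2 and C7.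

The forecaster reasoned that nitrous oxide would be a reluctant dipole. It reasoned that the frontier orbitals of the dipole would be poorly matched with those of the alkyne. It judged that the oxygen end would be a poor partner for a carbon. It thought that the substituents on the alkyne would offer no strong activation. It expected the conjugating aryl group to ease the barrier somewhat. On the two new bonds, it reasoned, probably mistakenly, that N9 would be the nucleophilic end of the dipole, which in nitrous oxide is usually taken to be the oxygen. It reasoned that C2 would be the more electrophilic carbon and that the ring would help it carry developing charge, but that ranking is probably mistaken, as nucleophiles usually add to such an alkyne at the carbon away from the ring, here C7. The forecaster expected N9-C2 to be the shorter of the two bonds at the transition state. It expected O1-C7 to stay clearly longer since, on its probably mistaken view of the dipole, oxygen would be the less nucleophilic end. It reasoned that a demanding barrier and a moderately stabilised product would place the transition state mid-path. The forecaster expected a central transition state with both new bonds still stretched.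

The energies come first. The setting, unless another is named: electronic energy, ωB97M-V/def2-TZVP//B3LYP-D3(BJ)/def2-SVP, the gas phase, with a barrier measured from the separated molecules. Across the whole step the calculation finds a -44.2 kcal/mol reaction energy between the separate, relaxed molecules of the two sides, in electronic energy at ωB97M-V/def2-TZVP//B3LYP-D3(BJ)/def2-SVP in the gas phase. Next come the orbitals of the separated partners. The gap from the HOMO of partner B to the LUMO of partner A at B3LYP-D3(BJ)/def2-SVP, 5.8 eV, is smaller than the gap from the HOMO of partner A to the LUMO of partner B at B3LYP-D3(BJ)/def2-SVP, 8.3 eV. The saddle point between the two sides has a single imaginary frequency of 481i cm-1. Along the path the bonds change in one stage. Its energy can be divided between the two partners and their contact. The 30.6 kcal/mol of electronic energy to distort partner A, the 12.0 kcal/mol of electronic energy to distort partner B and the electronic interaction energy of -16.9 kcal/mol between them add up to the barrier of 25.7 kcal/mol in electronic energy above the separated molecules at B3LYP-D3(BJ)/def2-SVP in the gas phase. The computed climb for the step is a barrier of 30.2 kcal/mol above the separated molecules, in electronic energy at ωB97M-V/def2-TZVP//B3LYP-D3(BJ)/def2-SVP in the gas phase. The blind forecast of 27.0 kcal/mol for the barrier in electronic energy above the separated molecules at ωB97M-V/def2-TZVP//B3LYP-D3(BJ)/def2-SVP in the gas phase came out 3.2 kcal/mol too low.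

Now the new bonds at the saddle point. The optimised structure has O1-C7 at 2.10 Å at the transition state. The forecast of 2.35 Å for O1-C7 came out 0.25 Å too long. The same structure has N9-C2 at 2.07 Å. The forecast of 2.08 Å for N9-C2 came out 0.01 Å too long, which counts as a hit. The path ends with O1-C7 at 1.33 Å at the product end of the path and N9-C2 at 1.38 Å.

The remaining question is where the saddle point stands along the path. The charges are IAO charges and the bond orders are of Wiberg's kind, in the IAO basis, at B3LYP-D3(BJ)/def2-SVP. Between the partners the calculation has a bond order of 0.29 for O1-C7 at the transition state and a bond order of 0.36 for N9-C2. Within the partners it has a bond order of 1.41 for O1-N5, a bond order of 2.14 for N5-N9 and a bond order of 2.36 for C7-C2. O1-C7 has made 24% of its change in bond order, and N9-C2 has made 29% of its change in bond order. On average the two forming bonds stand at 27% of their change in bond order. The blind forecast that the transition state would be central does not hold: the transition state is early.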